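An acetyl group on oxygen at one end of a chain and a chlorinated phenyl ring on nitrogen at the other: these are the groups at the reacting atoms in `C[C:2](=O)[O:9]/[CH:4]=[CH:7]\[CH:1]=[N:5]\c1ccccc1Cl>>C[C:2](=O)[N:5](c1ccccc1Cl)/[CH:1]=[CH:7]\[CH:4]=[O:9]`. As drawn, from left to right, this step is a 1,5-shift of an acyl group from oxygen to nitrogen.

What is the reactant? In `C[C:2](=O)[O:9]/[CH:4]=[CH:7]\[CH:1]=[N:5]\c1ccccc1Cl` the acetyl carbon C2 bears a methyl group and a carbonyl oxygen, and its remaining single bond goes to O9. O9 is joined to C4, C4 is doubly bonded to C7, C7 is singly bonded to C1, and C1 is doubly bonded to N5. Each of these three chain carbons bears one hydrogen. N5 carries the phenyl ring, whose chlorine stands on the ring carbon next to the one bound to N5. The molecule is thus an enol ester and an imine joined in one chain, and neither end carries a formal charge.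

What happens at the acetyl carbon? One bond forms and one breaks at C2: N5-C2 is the new bond, and O9-C2 is lost. The methyl group and the carbonyl oxygen stay on C2.

What happens along the chain? C1-C7 rises to a double bond and C4-O9 rises to a double bond. N5-C1 drops to a single bond and C7-C4 drops to a single bond. The three chain carbons keep their hydrogens.

What is new in the product? In `C[C:2](=O)[N:5](/[CH:1]=[CH:7]\[CH:4]=[O:9])c1ccccc1Cl` N5 is an amide nitrogen, bearing the acetyl group, the phenyl ring and C1, and C4 is an aldehyde carbon with O9 as its carbonyl oxygen.

Barriers from the reactant at its lowest located minimum, in electronic energy, in the gas phase, on geometries optimised at B3LYP-D3(BJ)/def2-SVP. From B3LYP-D3(BJ)/def2-SVP to B3LYP-D3(BJ)/def2-TZVP this step's barrier goes from 11.9 kcal/mol to 14.2 kcal/mol: by +2.3 kcal/mol. Of its class 96 steps are computed alike: for them that move has a median of +1.9 kcal/mol, and eight of ten lie between +0.8 kcal/mol and +2.5 kcal/mol: this step lies inside that span. What to allow for on a next step of this class computed alike: 1.1 kcal/mol around the barrier at B3LYP-D3(BJ)/def2-SVP with the class's median added, as in eight of ten or more of these steps. On this step itself 11.9 kcal/mol with the median added gives 13.8 kcal/mol, 0.4 kcal/mol from the 14.2 kcal/mol at B3LYP-D3(BJ)/def2-TZVP: within that allowance; taken as it is, the barrier at B3LYP-D3(BJ)/def2-SVP misses that at B3LYP-D3(BJ)/def2-TZVP by 2.3 kcal/mol; this step is itself among the 96 steps counted.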